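I begin with what the forecaster could see, and what it could not. The drawn reaction lay open to it: `C=[CH:6][N:7](C)C.[H]/[N:5]=[CH:8]/N>>C=[CH:6][NH:5][C@H:8](N)[N:7](C)C`. The bonds that change lay open too. Every number of the calculation stayed hidden.

Partner A is `[H]/[N:5]=[CH:8]/N`, which bears N5 and C8, and partner B is `C=[CH:6][N:7](C)C`, which bears C6 and N7.

I read the labels first. In partner A, N5 is double-bonded to C8, and C8 also bears an amino group. In partner B, C6 is double-bonded to a methylene end and bears N7. N7 carries two methyl groups. In the drawn product, N5 sits on C6, and C8 bears N5, N7 and the amino group. Two bonds form: C6-N5 and N7-C8. One breaks: N7-C6. C8-N5 drops to a single bond. The reacting atoms form a ring of four atoms at the transition state. I commit to that reading.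

The forecaster pictured one four-centre exchange around that ring. It reasoned that a formally forbidden metathesis would pay for orbital mismatch at the transition state. The forecaster thought that N7 would start bonding to an electrophilic C8 before its bond to C6 was gone. It expected the other half to be harder, since N5 would be no electrophile. That half should leave C6-N5 still long while N7-C6 would already be stretched. The forecaster concluded that the penalty would keep all three bonds at intermediate lengths. It guessed a figure for the barrier and a length each for C6-N5 and N7-C6. It judged that the transition state would be central.

I turn to the calculation now, and I take the height of the step first. The level is ωB97M-V/def2-TZVP//B3LYP-D3(BJ)/def2-SVP in the gas phase and the energies are given in electronic energy, unless something else is named; a barrier is counted from the separated molecules.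

With the saddle point and the minima on both sides kept as optimised at B3LYP-D3(BJ)/def2-SVP, the barrier in electronic energy above the separated molecules in the gas phase comes to 58.9 kcal/mol at B3LYP-D3(BJ)/def2-SVP, 58.8 kcal/mol at M06-2X/def2-TZVP and 58.8 kcal/mol at ωB97M-V/def2-TZVP.

The blind forecast of 45.0 kcal/mol for the barrier in electronic energy above the separated molecules at ωB97M-V/def2-TZVP//B3LYP-D3(BJ)/def2-SVP in the gas phase came out 13.8 kcal/mol too low.

Next I set the two partners apart and look at their frontier orbitals. Partner B brings the HOMO of partner B at -5.3 eV at B3LYP-D3(BJ)/def2-SVP, and partner A brings the LUMO of partner A at 1.0 eV at B3LYP-D3(BJ)/def2-SVP. Partner A brings the HOMO of partner A at -6.4 eV at B3LYP-D3(BJ)/def2-SVP, and partner B brings the LUMO of partner B at 1.1 eV at B3LYP-D3(BJ)/def2-SVP. The gap from the HOMO of partner B to the LUMO of partner A at B3LYP-D3(BJ)/def2-SVP, 6.3 eV, is smaller than the gap from the HOMO of partner A to the LUMO of partner B at B3LYP-D3(BJ)/def2-SVP, 7.5 eV.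

I go to the geometry. The new bond at N5 comes up now. The optimised structure has C6-N5 at 1.77 Å at the transition state, and I set beside it C6-N5 at 1.38 Å at the product end of the path.

The blind forecast of 1.95 Å for C6-N5 at the transition state came out 0.18 Å too long.

Now the bond that breaks. The computed path takes it from N7-C6 at 1.38 Å at the reactant end of the path to N7-C6 at 1.57 Å at the transition state.

The forecast of 1.85 Å for N7-C6 came out 0.28 Å too long.

The remaining new bond runs from N7 to C8. I read N7-C8 at 1.73 Å, and I set beside it N7-C8 at 1.47 Å at the product end of the path.

Bond orders come next. Charges are IAO charges and bond orders are Wiberg bond orders in the IAO basis, at B3LYP-D3(BJ)/def2-SVP. For the two new bonds, the bond order of N7-C8 at the transition state, 0.62, and that of C6-N5, 0.58, are about the same. The bond that breaks stands at an N7-C6 bond order of 0.81 at the transition state, and the drawn double bond stands at a C8-N5 bond order of 1.14.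

I check the charge on each partner as well. The optimised structure carries a net charge of -0.01 e on partner A at the transition state and a net charge of 0.01 e on partner B at the transition state.

Now I ask how far each bond has come. N7-C8 has covered 64% of the way to its product bond order at the transition state, C6-N5 has covered 50% of the way to its product bond order, and N7-C6 has covered 30% of the way to its product bond order. On average the three forming and breaking bonds stand at 48% of their change in bond order. Along the path N7-C6 lags behind N7-C8. I also note a synchronicity of 0.82 at the transition state. The path runs in one stage.

The blind forecast that the transition state would be central holds: the transition state is central.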